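Seeing `[C@H]12[C@@H](/[C:1](C(=C(C)C)CC1)=[CH:2]/[CH2:6])OC([C@H]2CC(=O)C)=O.[CH2:4]=[CH:3]C(=O)OC>>C(C(=O)C)[C@@H]1C(O[C@@H]2/[C:1](=[CH:2]/[CH2:6][CH2:4][CH:3]C(OC)=O)C(=C(C)C)CC[C@@H]12)=O`, the forecaster reasoned that a carbon-centred radical was adding to an electron-poor alkene. What happens here is an addition of a carbon radical to an alkene that carries an acceptor group. The drawing puts the unpaired electron on C6, a methylene carbon singly bonded to C2, and C2 is doubly bonded to the ring carbon C1. The ring is six-membered, bears an isopropylidene group, and has a five-membered lactone fused to it. In the methyl acrylate, C4 is the unsubstituted end of the alkene and C3 bears the ester group. The one new bond in the drawing is C6-C4.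

The forecaster expected the new unpaired electron to lie on C3 next to the ester group. It reasoned that C6 was no simple primary alkyl radical. It pictured C6 conjugated through C2 and C1 with the exocyclic double bond of the isopropylidene group. The spin was thought to be spread over a pentadienyl-type system, with density on C6, on C1 and on the fully substituted alkene terminus. The forecaster argued that forming the new sigma bond would sacrifice this delocalisation. Only a modestly stabilised radical should remain next to the ester group. The step should then be much less favourable than the addition of an alkyl radical. Its barrier should accordingly stand above those of simple alkyl radicals. Attack by the terminal methylene carbon on the unsubstituted end of the acrylate should cost little. Polar assistance was thought to be limited. The forecaster reasoned that dispersion between the two bound partners would add to the apparent barrier. The forecaster judged that the transition state would lie somewhat later than for reactive radicals. It expected a long forming C6-C4 bond, slightly shorter than in a very exothermic addition.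

OrbMol v2 (a neural network potential) yielded coordinates and energies. Here, counting starts at the partners' complex, in gas-phase electronic energy. The addition of the substrate to the methyl acrylate comes with a barrier of 12.1 kcal/mol. The blind forecast of 14.0 kcal/mol for the barrier lies 1.9 kcal/mol over the calculated value. A single arrangement and conformer of the partners was followed, and a lower one may exist.

The geometries come next. The alkene of the methyl acrylate appears in the optimised structures with C4-C3 measuring 1.32 Å in the path's first minimum, C4-C3 measuring 1.36 Å in the transition structure and C4-C3 measuring 1.48 Å at the path's end. In the substrate, the bond to the radical carbon shows C2-C6 of length 1.37 Å at the start of the path, C2-C6 measuring 1.42 Å in the transition structure and C2-C6 measuring 1.50 Å at the product end of the path. Beyond it lies the drawn double bond, with C1-C2 measuring 1.39 Å at the reactant end, C1-C2 measuring 1.35 Å in the transition state and C1-C2 measuring 1.33 Å at the path's end. The new bond itself shows C6-C4 measuring 1.55 Å at the end of the path and C6-C4 measuring 2.17 Å in the transition structure. The forecast of 2.25 Å for C6-C4 is 0.08 Å longer than the calculated value. The potential aims to copy ωB97M-V in def2-TZVPD.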